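In `CO[C:4](=[CH2:3])[O:9][CH2:7]/[CH:1]=[CH:8]/CC#N` the carbon C4 carries a methoxy group, a terminal methylene C3 through a double bond, and the oxygen O9. O9 is bonded to the methylene C7, C7 to C1, and C1 is doubly bonded to C8, which bears a methylene group that ends in a cyano group. Counted along the chain, the atoms C3, C4, O9, C7, C1 and C8 stand in a row with a double bond at each end. In the product `CO[C:4]([CH2:3][C@H:8](CC#N)[CH:1]=[CH2:7])=[O:9]` the ends of that row are joined and its middle is cut. C3-C8 forms and O9-C7 breaks. C4-O9 rises to a double bond and becomes the carbonyl of a methyl ester, while C3-C4 drops to a single bond. C7-C1 rises to a double bond, giving a vinyl group on C8, and C1-C8 drops to a single bond. C8 becomes a stereocentre that holds the vinyl group, the cyanomethyl group and the new link to C3. At the saddle point the reacting atoms form a ring of six atoms in a chair shape. The saddle point and the minima on both sides were optimised at B3LYP-D3(BJ)/def2-SVP in the gas phase, and every other level enters as a single point on those geometries. How high is the barrier of this step, and by how much does the number differ from level to level? A convention is needed for any energy: barriers are counted from the reactant at its lowest located minimum; unless something else is named they are given in electronic energy, in the gas phase, at B3LYP-D3(BJ)/def2-SVP. The shifts come ahead of the barriers themselves, one level at a time. For this saddle point, in electronic energy in the gas phase, the change from B3LYP-D3(BJ)/def2-SVP to M06-2X/def2-TZVP//B3LYP-D3(BJ)/def2-SVP raises the barrier, counted from the reactant at its lowest located minimum, by 6.1 kcal/mol. At the remaining level, in electronic energy in the gas phase, the change from B3LYP-D3(BJ)/def2-SVP to ωB97X-D/6-311+G(d,p)//B3LYP-D3(BJ)/def2-SVP raises the barrier, counted from the reactant at its lowest located minimum, by 3.6 kcal/mol. The barriers stand in the same order of levels: on the geometries optimised at B3LYP-D3(BJ)/def2-SVP, the saddle point's and those of the minima on both sides, the barrier in electronic energy above the reactant at its lowest located minimum in the gas phase comes to 21.6 kcal/mol at B3LYP-D3(BJ)/def2-SVP, 27.7 kcal/mol at M06-2X/def2-TZVP and 25.2 kcal/mol at ωB97X-D/6-311+G(d,p).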